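On seeing `CC[N:4]=[N+:9]=[N-:2].CCOC[C:7]#[CH:8]>>CCOC[c:7]1[n:2][n:9][n:4](CC)[cH:8]1` the forecaster thought that neither reacting molecule was strongly activated. The step drawn here, read from left to right, is a 1,3-dipolar cycloaddition of an azide to an alkyne. Partner A is `CC[N:4]=[N+:9]=[N-:2]`, which bears N2, N4 and N9, and partner B is `[CH:8]#[C:7]COCC`, which bears C7 and C8. The drawing alone says that two new bonds must form, N4-C8 and N2-C7. The product carries a ring of five atoms, with the ethyl group on N4 and the ethoxymethyl group on C7.

What can somebody holding only these structures say about the height of the climb? The forecaster reasoned that the ethyl group on partner A would do little electronically. It thought that the ethoxymethyl group on partner B would be only mildly withdrawing. The forecaster argued that both linear partners would have to bend toward the geometry of the ring. It concluded that this distortion cost would dominate the barrier. It then guessed a figure for the barrier from that cost.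

What about the two distances at the saddle point? The forecaster reasoned that C8 should carry the larger orbital coefficient of partner B. It expected N4-C8 to be somewhat more advanced and somewhat shorter than N2-C7 at the transition state. And where on the path should the saddle point lie? The forecaster judged that a strongly exothermic ring formation and its estimated barrier should leave the transition state central.

Each of these claims waits for a number, and an energy means nothing until its terms are fixed. Unless the sentence names something else, read every energy as electronic energy at ωB97M-V/def2-TZVP on geometries from B3LYP-D3(BJ)/def2-SVP in the gas phase and every barrier as measured from the separated molecules. The height of the climb comes first, taken on one set of geometries across several functionals. On the geometries optimised at B3LYP-D3(BJ)/def2-SVP, the saddle point's and those of the minima on both sides, the barrier in electronic energy above the separated molecules in the gas phase comes to 13.4 kcal/mol at B3LYP-D3(BJ)/def2-SVP, 18.3 kcal/mol at B3LYP/6-31G(d), 13.2 kcal/mol at PBE0-D3(BJ)/def2-SVP, 17.2 kcal/mol at ωB97X-D/def2-SVP and 19.2 kcal/mol at ωB97M-V/def2-TZVP. The blind forecast of 26.5 kcal/mol for the barrier in electronic energy above the separated molecules at ωB97M-V/def2-TZVP//B3LYP-D3(BJ)/def2-SVP in the gas phase proved 7.3 kcal/mol too high.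

What does reaching the saddle point ask of each molecule? The electronic distortion energy of partner A at B3LYP-D3(BJ)/def2-SVP in the gas phase, 17.7 kcal/mol, is larger than that of partner B, 8.0 kcal/mol. Against that cost stands an electronic interaction energy of -12.2 kcal/mol between the two distorted partners at the transition state at B3LYP-D3(BJ)/def2-SVP in the gas phase. Which pair of frontier orbitals stands closer in energy? The gap from the HOMO of partner A to the LUMO of partner B at B3LYP-D3(BJ)/def2-SVP, 7.6 eV, is larger than the gap from the HOMO of partner B to the LUMO of partner A at B3LYP-D3(BJ)/def2-SVP, 6.5 eV. Does the surrounding medium shift the height of the barrier? Going from the gas phase to a conductor-like polarizable continuum model of acetonitrile at B3LYP-D3(BJ)/def2-SVP, in electronic energy, raises the barrier, counted from the separated molecules, by 1.6 kcal/mol. In a second treatment, going from the gas phase to the SMD (solvation model based on density) continuum model of acetonitrile at B3LYP-D3(BJ)/def2-SVP, in electronic energy, moves the barrier, counted from the separated molecules, by 0.4 kcal/mol: the two values count as about the same.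

Now the geometry: how far apart do the reacting atoms still stand at the saddle point? The optimised structure has N4-C8 at 2.17 Å at the transition state. The forecast of 2.19 Å for N4-C8 proved 0.02 Å too long, which counts as a hit. The calculation places N2-C7 at 2.22 Å. The forecast of 2.30 Å for N2-C7 proved 0.08 Å too long, which counts as a hit. What should those distances be compared with? The finished ring has N4-C8 at 1.36 Å at the product end of the path and N2-C7 at 1.36 Å.

Distances alone leave open how much bonding has taken place. Charges are IAO charges and bond orders are Wiberg bond orders in the IAO basis, at B3LYP-D3(BJ)/def2-SVP. The forming bonds show a bond order of 0.29 for N4-C8 at the transition state and a bond order of 0.28 for N2-C7. Inside partner A stand a bond order of 1.47 for N4-N9 and a bond order of 2.12 for N9-N2. The alkyne unit of partner B has a bond order of 2.54 for C8-C7. How much charge has passed between the molecules? The two partners carry a net charge of 0.02 e on partner A at the transition state and a net charge of -0.02 e on partner B at the transition state. Does the path pause anywhere on its way? Along the path the bonds change in one stage, and along the path N4-C8 and N2-C7 change together. How much of the change in bonding has been spent at the saddle point? On average the two forming bonds stand at 21% of their change in bond order at the transition state. As for the position of the saddle point on the path, the blind forecast that the transition state would be central does not hold: the transition state is early.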